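`C[O:5][CH:6](O)[CH2:4][OH:3]`

To see which bonds have to be made and broken among C4, C6, O3 and O5, start from the reaction as drawn: `C[O:5][CH:6](O)[CH2:4][OH:3]>>C[O:5][CH2:4][CH:6](O)[OH:3]`. In this step, as in every member of its class, two carbon-oxygen bonds form and two carbon-oxygen bonds break; the members are steps that start from one molecule, all from two public data sets and recomputed here. The sorting looks at the changing bonds and at which of them share an atom, at nothing beyond in the molecule; the members hold up to 9 non-hydrogen atoms. The reactant is a hemiacetal. C6 is its hemiacetal carbon: it bears one hydrogen, a hydroxyl group and O5, and O5 carries a methyl group. C6 is joined to C4, a methylene carbon with two hydrogens, and C4 bears O3 as a second hydroxyl group. The molecule is neutral, with no ring and no multiple bond as drawn. The two oxygens O3 and O5 swap carbons: C6-O5 breaks and C6-O3 forms at one carbon, and C4-O3 breaks and C4-O5 forms at the other. At the saddle point the reacting atoms form a ring of four atoms, running C6, O3, C4, O5. The product, `C[O:5][CH2:4][CH:6](O)[OH:3]`, is new in two bonds: C4 now bears the methoxy group through O5, and C6 now bears two hydroxyl groups, one of them through O3, beside its one hydrogen. Both barriers are electronic energies in the gas phase, counted from the minimum at the reactant end of the path, on geometries from B3LYP-D3(BJ)/def2-SVP. 88.1 kcal/mol at B3LYP/def2-SVP, 87.8 kcal/mol at B3LYP-D3(BJ)/def2-SVP: this step's barrier moves by -0.3 kcal/mol between the two. For that change the class's median is -0.3 kcal/mol over 127 steps computed alike; eight of ten lie between -0.6 kcal/mol and 0.0 kcal/mol; this step lies inside that span. A small median move, -0.3 kcal/mol: the allowance is what to mind; take the barrier at B3LYP/def2-SVP of a next step computed alike and add the median of its class; the barrier at B3LYP-D3(BJ)/def2-SVP should lie within 0.3 kcal/mol of that: in the class itself that held for eight of ten or more of the steps. On this step itself the barrier at B3LYP/def2-SVP lies 0.3 kcal/mol from the one at B3LYP-D3(BJ)/def2-SVP; the median added brings it to 87.8 kcal/mol, 0.0 kcal/mol away: within the allowance. The 127 steps counted include this step.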